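`O=[c:3]1[o:6][c:7](-c2ccccc2)[n:1][n:9]1C(F)F`

The bonds to be broken here are C7-O6 and N9-C3, both labelled in `O=[c:3]1[o:6][c:7](-c2ccccc2)[n:1][n:9]1C(F)F>>O=[C:3]=[O:6].FC(F)[N-:9][N+:1]#[C:7]c1ccccc1`. As drawn, from left to right, this step is a loss of carbon dioxide from a 1,3,4-oxadiazol-2(3H)-one to a nitrile imine.

The reactant `O=[c:3]1[o:6][c:7](-c2ccccc2)[n:1][n:9]1C(F)F` is a five-membered ring of C3, O6, C7, N1 and N9. C3 is the carbonyl carbon of the ring: it bears an oxygen outside the ring and is bonded to O6 on one side and to N9 on the other. C7 stands between O6 and N1 and bears a phenyl group. N9 stands between N1 and C3 and bears a difluoromethyl group, a carbon with two fluorines and one hydrogen. N1 has no substituent and is bonded to C7 and N9 alone.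

Two ring bonds break, C7-O6 and N9-C3, and that cuts the ring into two pieces. One piece holds C3, O6 and the carbonyl oxygen. The other holds C7, N1 and N9 with their groups. No link forms between atoms that were apart in the reactant. In the first piece, C3-O6 rises to a double bond, and the piece is carbon dioxide, `O=C=O`. The second piece is the open chain `FC(F)[N-:9][N+:1]#[C:7]c1ccccc1`, where C7-N1 is drawn as a triple bond, N1 bears a formal positive charge and N9 a formal negative charge.

On geometries from B3LYP-D3(BJ)/def2-SVP throughout: electronic energies in the gas phase, with barriers from the reactant at its lowest located minimum. 49.8 kcal/mol at B3LYP-D3(BJ)/def2-SVP, 46.0 kcal/mol at B3LYP-D3(BJ)/def2-TZVP: this step's barrier moves by -3.8 kcal/mol between the two. Eight of ten of the 83 steps of its class computed alike show a move between -3.3 kcal/mol and -2.5 kcal/mol, with a median of -2.7 kcal/mol: this step lies under the lower end of that span. The barrier at B3LYP-D3(BJ)/def2-SVP with the class's median added came within 0.6 kcal/mol of the barrier at B3LYP-D3(BJ)/def2-TZVP in eight of ten or more of these steps: allow for as much on a next step of the class. On this step itself 49.8 kcal/mol with the median added gives 47.1 kcal/mol, 1.1 kcal/mol from the 46.0 kcal/mol at B3LYP-D3(BJ)/def2-TZVP: outside that allowance; without the median added the miss is 3.8 kcal/mol; this step is itself among the 83 steps counted. On the same geometries the more reliable ωB97M-V/def2-TZVP gives this step a barrier of 54.6 kcal/mol.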